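What can be read off the drawings before any energy is asked for? In `C[C:9](=[CH2:1])[CH:4]=[O:7]` a methyl group sits on C9, which is joined to the methylene end C1 and to the aldehyde carbon C4, and C4 carries O7. In `C1[CH:5]=[CH:8]1` the atoms C5 and C8 share the double bond of a ring of three carbons, whose remaining member is a methylene group. The product `C[C:9]1=[CH:4][O:7][C@@H:8]2C[C@@H:5]2[CH2:1]1` shows what has to happen. C1-C5 forms and O7-C8 forms. C1-C9 drops to a single bond, C4-O7 drops to a single bond and C5-C8 drops to a single bond, while C9-C4 rises to a double bond. The reacting atoms form a ring of six at the transition state, and its shape is endo.

How high would one put the climb from the drawings alone? The forecaster reasoned that the small ring is the deciding feature. It reasoned that making the two trigonal carbons of that ring tetrahedral should free much of the energy stored in its bent angles. A plain alkene would, in the forecaster's view, need a clearly greater climb with this oxygen-bearing partner, and the small ring should take a good part of that away. For the reaction energy the forecaster argued that two sigma bonds would be won for two pi bonds, and it thought that the oxygen end would pay back less than a carbon end. The relief of the small ring should then add a further share of like size.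

An energy means nothing until its terms are fixed: what follows is electronic energy at ωB97M-V/def2-TZVP on geometries from B3LYP-D3(BJ)/def2-SVP in the gas phase wherever nothing else is named, with each barrier counted from the separated molecules. On those terms the saddle point stands at a barrier of 14.7 kcal/mol in electronic energy above the separated molecules at ωB97M-V/def2-TZVP//B3LYP-D3(BJ)/def2-SVP in the gas phase. As to that height, the blind forecast of 16.0 kcal/mol for the barrier in electronic energy above the separated molecules at ωB97M-V/def2-TZVP//B3LYP-D3(BJ)/def2-SVP in the gas phase came out 1.3 kcal/mol too high, which counts as a hit. The product side comes out with a -53.4 kcal/mol reaction energy in electronic energy between the separate, relaxed molecules of the two sides at ωB97M-V/def2-TZVP//B3LYP-D3(BJ)/def2-SVP in the gas phase. The blind forecast of -42.0 kcal/mol for the reaction energy in electronic energy between the separate, relaxed molecules of the two sides at ωB97M-V/def2-TZVP//B3LYP-D3(BJ)/def2-SVP in the gas phase came out 11.4 kcal/mol too high.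

From where else can the same saddle point be counted? The two partners form a complex on their way, and from it the calculation finds a barrier of 14.6 kcal/mol in electronic energy above the complex of the two partners at ωB97M-V/def2-TZVP//B3LYP-D3(BJ)/def2-SVP in the gas phase.

What do other levels make of the same geometries? Side by side, the barrier in electronic energy above the separated molecules in the gas phase, always with the saddle point and the minima on both sides as optimised at B3LYP-D3(BJ)/def2-SVP, comes to 8.4 kcal/mol at B3LYP-D3(BJ)/def2-SVP, 13.5 kcal/mol at M06-2X/6-311+G(d,p), 9.2 kcal/mol at PBE0-D3(BJ)/def2-TZVP, 14.7 kcal/mol at ωB97X-D/6-311+G(d,p) and 14.7 kcal/mol at ωB97M-V/def2-TZVP. Against the geometry's own level, in electronic energy in the gas phase, the change from B3LYP-D3(BJ)/def2-SVP to PBE0-D3(BJ)/def2-TZVP//B3LYP-D3(BJ)/def2-SVP moves the barrier, counted from the separated molecules, by 0.9 kcal/mol, which counts as about the same. Next, in electronic energy in the gas phase, the change from B3LYP-D3(BJ)/def2-SVP to M06-2X/6-311+G(d,p)//B3LYP-D3(BJ)/def2-SVP raises the barrier, counted from the separated molecules, by 5.1 kcal/mol. Likewise, in electronic energy in the gas phase, the change from B3LYP-D3(BJ)/def2-SVP to ωB97X-D/6-311+G(d,p)//B3LYP-D3(BJ)/def2-SVP raises the barrier, counted from the separated molecules, by 6.4 kcal/mol.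

What remains to ask about is the medium. For acetonitrile, going from the gas phase to the SMD (solvation model based on density) continuum model of acetonitrile at B3LYP-D3(BJ)/def2-SVP, in electronic energy, raises the barrier, counted from the separated molecules, by 1.2 kcal/mol. For toluene, going from the gas phase to the SMD (solvation model based on density) continuum model of toluene at B3LYP-D3(BJ)/def2-SVP, in electronic energy, raises the barrier, counted from the separated molecules, by 1.2 kcal/mol.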